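`C[C:4](C)(c1cc(F)cc(F)c1)[C:6](=[O:8])[N-:7][Br:3]`

On C4 sit two methyl groups and a phenyl ring bearing two fluorine atoms. Next to C4 stands the carbonyl carbon C6, double-bonded to O8, and C6 is bonded to N7, which carries the negative charge and also holds Br3. The step as drawn is `C[C:4](C)(c1cc(F)cc(F)c1)[C:6](=[O:8])[N-:7][Br:3]>>C[C:4](C)(c1cc(F)cc(F)c1)[N:7]=[C:6]=[O:8].[Br-:3]`.

Two bonds break here, C4-C6 and N7-Br3, and C4-N7 forms as the new bond. C6-N7 rises to a double bond, and Br3 leaves as a halide ion.

The step drawn here, read from left to right, is a Hofmann rearrangement of an N-haloamide anion to an isocyanate and a halide ion.

How high is the saddle point between these two ends? And when someone quotes the barrier of this step, which number is meant, given that the kind of energy and the starting point can each be chosen?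

What follows is electronic energy at ωB97M-V/def2-TZVP on geometries from B3LYP-D3(BJ)/ma-def2-SVP (with p functions on hydrogen) in a conductor-like polarizable continuum model of water, with each barrier counted from the reactant at its lowest located minimum, wherever nothing else is named; the geometries were optimised in that medium too. The calculation gives this step a barrier of 20.4 kcal/mol in electronic energy above the reactant at its lowest located minimum at ωB97M-V/def2-TZVP//B3LYP-D3(BJ)/ma-def2-SVP (with p functions on hydrogen) in a conductor-like polarizable continuum model of water.

What becomes of that figure once the vibrations of the molecule enter? With zero-point energy included, the step shows a barrier of 18.8 kcal/mol in electronic energy with zero-point energy above the reactant at its lowest located minimum at ωB97M-V/def2-TZVP//B3LYP-D3(BJ)/ma-def2-SVP (with p functions on hydrogen) in a conductor-like polarizable continuum model of water.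

The enthalpy of activation is the difference in enthalpy between the saddle point and the reactant, the heat taken up at constant pressure in reaching the saddle point. On that scale the step carries a barrier of 19.1 kcal/mol in enthalpy above the reactant at its lowest located minimum at ωB97M-V/def2-TZVP//B3LYP-D3(BJ)/ma-def2-SVP (with p functions on hydrogen) in a conductor-like polarizable continuum model of water.

Which figure belongs to free energy? The harmonic treatment yields a barrier of 18.1 kcal/mol in free energy (harmonic, 1 atm) above the reactant at its lowest located minimum at ωB97M-V/def2-TZVP//B3LYP-D3(BJ)/ma-def2-SVP (with p functions on hydrogen) in a conductor-like polarizable continuum model of water. The treatment of low modes after Grimme yields a barrier of 18.3 kcal/mol in free energy (low modes after Grimme, 1 atm) above the reactant at its lowest located minimum at ωB97M-V/def2-TZVP//B3LYP-D3(BJ)/ma-def2-SVP (with p functions on hydrogen) in a conductor-like polarizable continuum model of water. Another level appears in the comparison of these two kinds, where the barrier, counted from the reactant at its lowest located minimum, falls by 2.1 kcal/mol when free energy (low modes after Grimme, 1 atm) takes the place of electronic energy at B3LYP-D3(BJ)/ma-def2-SVP (with p functions on hydrogen) in a conductor-like polarizable continuum model of water.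

Now the standard state. The harmonic treatment, taken at its other standard state, yields a barrier of 18.1 kcal/mol in free energy (harmonic, 1 M) above the reactant at its lowest located minimum at ωB97M-V/def2-TZVP//B3LYP-D3(BJ)/ma-def2-SVP (with p functions on hydrogen) in a conductor-like polarizable continuum model of water. The treatment after Grimme, taken there too, yields a barrier of 18.3 kcal/mol in free energy (low modes after Grimme, 1 M) above the reactant at its lowest located minimum at ωB97M-V/def2-TZVP//B3LYP-D3(BJ)/ma-def2-SVP (with p functions on hydrogen) in a conductor-like polarizable continuum model of water.

From where is all this counted? The reactant side of the step is one molecule. Every figure so far starts from the reactant at its lowest located minimum. The minimum at the reactant end of the path is a starting point of its own, and from it the calculation finds a barrier of 20.4 kcal/mol in electronic energy above the minimum at the reactant end of the path at ωB97M-V/def2-TZVP//B3LYP-D3(BJ)/ma-def2-SVP (with p functions on hydrogen) in a conductor-like polarizable continuum model of water.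

Where does the step lead? It ends at the isocyanate and the halide ion.

The path shows a reaction energy that comes to -45.4 kcal/mol in electronic energy between the minima at the two ends of the path at B3LYP-D3(BJ)/ma-def2-SVP (with p functions on hydrogen) in a conductor-like polarizable continuum model of water.

The step has a reaction energy that comes to -42.5 kcal/mol in electronic energy between the minima at the two ends of the path at ωB97M-V/def2-TZVP//B3LYP-D3(BJ)/ma-def2-SVP (with p functions on hydrogen) in a conductor-like polarizable continuum model of water.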